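`C[C:1]1=[C:9](C)[C@@H:4](c2cccnc2)[C:6]1=O`

Note to self, groups as drawn. C1 and C9 are the two carbons of the ring double bond, and each carries a methyl group. C4 sits next to C9 and carries one hydrogen and a pyridine ring. C6 is the carbonyl carbon, bonded to both C4 and C1. The drawn ring has four members.

The step as drawn is `C[C:1]1=[C:9](C)[C@@H:4](c2cccnc2)[C:6]1=O>>C[C:1](/[C:9](C)=[CH:4]/c1cccnc1)=[C:6]=O`. Reading from left to right, C6-C4 breaks. C6-C1 rises to a double bond, C9-C4 rises to a double bond, and C1-C9 drops to a single bond. The oxygen stays on C6, the hydrogen and the pyridine ring stay on C4, and the methyl groups stay on C1 and C9.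

The step drawn here, read from left to right, is an electrocyclic ring opening of a cyclobutenone to a vinylketene.

The saddle point and the minima on both sides were optimised at B3LYP-D3(BJ)/def2-SVP in the gas phase. Every other level here is a single point on those structures. Two things are open. How high is the barrier to breaking C6-C4? And how far does that number differ from level to level?

For the energies, the level is B3LYP-D3(BJ)/def2-SVP in the gas phase and the energies are given in electronic energy, unless something else is named; a barrier is counted from the minimum at the reactant end of the path.

I take the shifts one functional after another, one basis set after another. To start, going from B3LYP-D3(BJ)/def2-SVP to B3LYP/6-31G(d)//B3LYP-D3(BJ)/def2-SVP, in electronic energy in the gas phase, moves the barrier, counted from the minimum at the reactant end of the path, by 0.6 kcal/mol, which counts as about the same. With the same basis set and the dispersion term in the level's name, going from B3LYP-D3(BJ)/def2-SVP to B3LYP-D3(BJ)/6-31G(d)//B3LYP-D3(BJ)/def2-SVP, in electronic energy in the gas phase, moves the barrier, counted from the minimum at the reactant end of the path, by 0.3 kcal/mol, which counts as about the same. Third in line, going from B3LYP-D3(BJ)/def2-SVP to B3LYP-D3(BJ)/def2-TZVP//B3LYP-D3(BJ)/def2-SVP, in electronic energy in the gas phase, lowers the barrier, counted from the minimum at the reactant end of the path, by 1.3 kcal/mol. Then a second functional enters on the basis set of the geometry's own level, and going from B3LYP-D3(BJ)/def2-SVP to PBE0-D3(BJ)/def2-SVP//B3LYP-D3(BJ)/def2-SVP, in electronic energy in the gas phase, raises the barrier, counted from the minimum at the reactant end of the path, by 3.1 kcal/mol. For the last of the five, going from B3LYP-D3(BJ)/def2-SVP to PBE0-D3(BJ)/def2-TZVP//B3LYP-D3(BJ)/def2-SVP, in electronic energy in the gas phase, raises the barrier, counted from the minimum at the reactant end of the path, by 1.8 kcal/mol.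

Now the barriers themselves, in the same order, with the geometry's own level in front. In the calculation, the barrier in electronic energy above the minimum at the reactant end of the path in the gas phase, always with the saddle point and the minima on both sides as optimised at B3LYP-D3(BJ)/def2-SVP, comes to 22.7 kcal/mol at B3LYP-D3(BJ)/def2-SVP, 23.3 kcal/mol at B3LYP/6-31G(d), 23.0 kcal/mol at B3LYP-D3(BJ)/6-31G(d), 21.4 kcal/mol at B3LYP-D3(BJ)/def2-TZVP, 25.9 kcal/mol at PBE0-D3(BJ)/def2-SVP and 24.6 kcal/mol at PBE0-D3(BJ)/def2-TZVP.

What about the product end of the path, counted against the reactant end? The vinylketene side comes out with a reaction energy of 4.3 kcal/mol in electronic energy between the minima at the two ends of the path at B3LYP-D3(BJ)/def2-SVP in the gas phase. Next in the same order stands a reaction energy of 5.2 kcal/mol in electronic energy between the minima at the two ends of the path at B3LYP/6-31G(d)//B3LYP-D3(BJ)/def2-SVP in the gas phase. Beside it stands a reaction energy of 4.9 kcal/mol in electronic energy between the minima at the two ends of the path at B3LYP-D3(BJ)/6-31G(d)//B3LYP-D3(BJ)/def2-SVP in the gas phase. The fourth entry is a reaction energy of 2.2 kcal/mol in electronic energy between the minima at the two ends of the path at B3LYP-D3(BJ)/def2-TZVP//B3LYP-D3(BJ)/def2-SVP in the gas phase. Then comes a reaction energy of 9.4 kcal/mol in electronic energy between the minima at the two ends of the path at PBE0-D3(BJ)/def2-SVP//B3LYP-D3(BJ)/def2-SVP in the gas phase. The order closes with a reaction energy of 7.4 kcal/mol in electronic energy between the minima at the two ends of the path at PBE0-D3(BJ)/def2-TZVP//B3LYP-D3(BJ)/def2-SVP in the gas phase.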